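The bonds at stake in `CCC(C)(C)[C:3]#[CH:8].C[B:4](C)[Cl:5]>>CCC(C)(C)/[C:3](=[CH:8]/[B:4](C)C)[Cl:5]` are three: C8-B4 and C3-Cl5 form, and B4-Cl5 breaks. As drawn, from left to right, this step is a haloboration of an alkyne, boron and the halogen adding to one side over four centres. In the drawn alkyne, C8 carries the hydrogen, and C3 carries the carbon with two methyl groups and an ethyl group. Boron starts with two methyl groups and a chlorine, and both methyl groups stay on it. C8-C3 is drawn triple in the reactant and double in the product. Two separate molecules become one.

How high is the saddle point that connects these structures? Does its height stay one number when the kind of energy changes, when the level of theory changes, or when a continuum medium surrounds the molecules? And where does the step end?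

A convention comes first: unless something else is named, an energy here is an electronic energy at ωB97M-V/def2-TZVP on geometries from B3LYP-D3(BJ)/def2-SVP in the gas phase and a barrier is counted from the separated molecules. On this convention the step has a barrier that comes to 12.3 kcal/mol in electronic energy above the separated molecules at ωB97M-V/def2-TZVP//B3LYP-D3(BJ)/def2-SVP in the gas phase.

Bare electronic energy is the first rung of a ladder of energy kinds. The zero-point term comes in next, and the step then has a barrier that comes to 13.4 kcal/mol in electronic energy with zero-point energy above the separated molecules at ωB97M-V/def2-TZVP//B3LYP-D3(BJ)/def2-SVP in the gas phase. Beside it stands a comparison on the geometry's own level: going from electronic energy to electronic energy with zero-point energy at B3LYP-D3(BJ)/def2-SVP in the gas phase raises the barrier, counted from the separated molecules, by 1.1 kcal/mol. One rung on, the step has a barrier that comes to 12.7 kcal/mol in enthalpy above the separated molecules at ωB97M-V/def2-TZVP//B3LYP-D3(BJ)/def2-SVP in the gas phase. The matching comparison is that going from electronic energy to enthalpy at B3LYP-D3(BJ)/def2-SVP in the gas phase moves the barrier, counted from the separated molecules, by 0.4 kcal/mol: the two values count as about the same.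

The quantity of activation that enters the rate in transition state theory is the difference between the saddle point and the reactants in their chosen standard state, with the thermal terms included. For this step the calculation arrives at a barrier that comes to 26.7 kcal/mol in free energy (harmonic, 1 atm) above the separated molecules at ωB97M-V/def2-TZVP//B3LYP-D3(BJ)/def2-SVP in the gas phase. The matching comparison is that going from electronic energy to free energy (harmonic, 1 atm) at B3LYP-D3(BJ)/def2-SVP in the gas phase raises the barrier, counted from the separated molecules, by 14.4 kcal/mol. A different treatment of the low modes gives a barrier that comes to 27.1 kcal/mol in free energy (low modes after Grimme, 1 atm) above the separated molecules at ωB97M-V/def2-TZVP//B3LYP-D3(BJ)/def2-SVP in the gas phase. A change of standard state gives a barrier that comes to 24.8 kcal/mol in free energy (harmonic, 1 M) above the separated molecules at ωB97M-V/def2-TZVP//B3LYP-D3(BJ)/def2-SVP in the gas phase. Both changes at once give a barrier that comes to 25.2 kcal/mol in free energy (low modes after Grimme, 1 M) above the separated molecules at ωB97M-V/def2-TZVP//B3LYP-D3(BJ)/def2-SVP in the gas phase.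

The next variable is the level of theory, with the kind of energy back at the first rung. The barrier in electronic energy above the separated molecules in the gas phase, always with the saddle point and the minima on both sides as optimised at B3LYP-D3(BJ)/def2-SVP, comes to 8.1 kcal/mol at B3LYP-D3(BJ)/def2-SVP, 8.7 kcal/mol at PBE0-D3(BJ)/def2-TZVP, 13.3 kcal/mol at ωB97X-D/6-311+G(d,p), 10.7 kcal/mol at ωB97X-D/def2-SVP and 12.3 kcal/mol at ωB97M-V/def2-TZVP. Each of the other levels stands at its own distance from the level of the geometries. In one case, set against B3LYP-D3(BJ)/def2-SVP, PBE0-D3(BJ)/def2-TZVP//B3LYP-D3(BJ)/def2-SVP moves the barrier, counted from the separated molecules, by 0.6 kcal/mol: the two values count as about the same; both barriers are in electronic energy in the gas phase. Next, set against B3LYP-D3(BJ)/def2-SVP, ωB97X-D/def2-SVP//B3LYP-D3(BJ)/def2-SVP raises the barrier, counted from the separated molecules, by 2.6 kcal/mol; both barriers are in electronic energy in the gas phase. Then, set against B3LYP-D3(BJ)/def2-SVP, ωB97X-D/6-311+G(d,p)//B3LYP-D3(BJ)/def2-SVP raises the barrier, counted from the separated molecules, by 5.2 kcal/mol; both barriers are in electronic energy in the gas phase.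

Continuum media come last. For acetonitrile, the barrier, counted from the separated molecules, falls by 1.7 kcal/mol on the way from the gas phase into a conductor-like polarizable continuum model of acetonitrile, at B3LYP-D3(BJ)/def2-SVP, in electronic energy. With the second model of that medium, the barrier, counted from the separated molecules, falls by 1.5 kcal/mol on the way from the gas phase into the SMD (solvation model based on density) continuum model of acetonitrile, at B3LYP-D3(BJ)/def2-SVP, in electronic energy. For toluene, the barrier, counted from the separated molecules, moves by 0.8 kcal/mol on the way from the gas phase into a conductor-like polarizable continuum model of toluene, at B3LYP-D3(BJ)/def2-SVP, in electronic energy: the two values count as about the same. With the second model of that medium, the barrier, counted from the separated molecules, moves by 0.5 kcal/mol on the way from the gas phase into the SMD (solvation model based on density) continuum model of toluene, at B3LYP-D3(BJ)/def2-SVP, in electronic energy: the two values count as about the same.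

The path ends at `CCC(C)(C)/[C:3]([Cl:5])=[CH:8]/[B:4](C)C`, with the chlorine on C3 and the boron on C8. The step has a -9.0 kcal/mol reaction energy in electronic energy between the minima at the two ends of the path at B3LYP-D3(BJ)/def2-SVP in the gas phase. The step shows a -7.0 kcal/mol reaction energy in electronic energy between the minima at the two ends of the path at ωB97M-V/def2-TZVP//B3LYP-D3(BJ)/def2-SVP in the gas phase.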